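The question is this: when five diazo compounds add to one and the same alkyne, which quantity changes from member to member along with the barrier?

The reaction as drawn for the dimethylcarbamoyl member is `CN(C)C(=O)[CH:6]=[N+:8]=[N-:3].C[C:4]#[C:7]C>>CN(C)C(=O)[C@@H:6]1[N:8]=[N:3][C:7](C)=[C:4]1C`. The two reactants are `CN(C)C(=O)[CH:6]=[N+:8]=[N-:3]` and the alkyne `C[C:4]#[C:7]C`, and the product is `C[C:7]1=[C:4](C)[C@H:6](C(=O)N(C)C)[N:8]=[N:3]1`. Read from the structures, the chain C6, N8, N3 of the diazo part meets the triple bond C4-C7 with its two ends. C6-C4 forms at one end and N3-C7 forms at the other, in the same step. These two new bonds join the chain and the alkyne into a ring. C6-N8 drops to a single bond, and C4-C7 drops to a double bond. The formal charges on N8 and N3 are gone in the drawn product. In all five members the reacting atoms form a ring of five atoms at the transition state, and the same labels serve in every member.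

What differs? The alkyne stays the same, with one methyl group on C4 and one on C7. The change sits in the diazo partner, in the group on C6. The other four partners are `COC(=O)[CH:6]=[N+:8]=[N-:3]`, `[N-:3]=[N+:8]=[CH:6]c1ccccc1`, `C[CH:6]=[N+:8]=[N-:3]` and `CC[CH:6]=[N+:8]=[N-:3]`, which are the methoxycarbonyl, phenyl, methyl and ethyl members in that order. Beside the group, C6 bears one hydrogen in each of them. The group stands directly on a reacting atom: on the carbon that takes up the new bond C6-C4, two bonds along the chain from N3.

By the atom bound to C6, the five fall into three groups as drawn. In the dimethylcarbamoyl and methoxycarbonyl members that atom is a carbonyl carbon. Its neighbour beyond the carbonyl is a nitrogen with two methyl groups in the dimethylcarbamoyl member and an oxygen with one methyl group in the methoxycarbonyl member. In the phenyl member the atom on C6 is a carbon of a six-membered ring. In the methyl and ethyl members it is a saturated carbon, and the ethyl member has one carbon beyond it. Both carbonyl members have an s-trans transition state: the carbonyl group on C6 has its oxygen on the side of its bond to C6 away from the double bond C6-N8.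

How high is the barrier for each kind of group on C6, and do the three groups show in it? For all that comes, energies are given in electronic energy at ωB97M-V/def2-TZVP//B3LYP-D3(BJ)/def2-SVP in the gas phase and a barrier is counted from the separated molecules, unless something else is named. Start with the two members that have a saturated carbon on C6: the barrier in electronic energy above the separated molecules at ωB97M-V/def2-TZVP//B3LYP-D3(BJ)/def2-SVP in the gas phase for the methyl member, 18.1 kcal/mol, and that for the ethyl member, 17.9 kcal/mol, are about the same. Next stand the phenyl member and the methoxycarbonyl member: the barrier in electronic energy above the separated molecules at ωB97M-V/def2-TZVP//B3LYP-D3(BJ)/def2-SVP in the gas phase for the phenyl member, 19.1 kcal/mol, is lower than that for the methoxycarbonyl member, 22.0 kcal/mol. The second carbonyl member comes in here: the highest barrier in electronic energy above the separated molecules at ωB97M-V/def2-TZVP//B3LYP-D3(BJ)/def2-SVP in the gas phase in the series is 23.1 kcal/mol, for the dimethylcarbamoyl member. Over all five members the calculation spans a range of 5.2 kcal/mol between the lowest and the highest value of the barrier in electronic energy above the separated molecules at ωB97M-V/def2-TZVP//B3LYP-D3(BJ)/def2-SVP in the gas phase in the series. Beside it stands a range of 3.7 kcal/mol between the lowest and the highest value of the barrier in electronic energy above the separated molecules at B3LYP-D3(BJ)/def2-SVP in the gas phase in the series.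

Now the reaction energies. Across the members, in rising order of the reaction energy in electronic energy between the separate, relaxed molecules of the two sides at ωB97M-V/def2-TZVP//B3LYP-D3(BJ)/def2-SVP in the gas phase: the ethyl member, -58.4 kcal/mol, and the methyl member, -57.9 kcal/mol, about the same; the phenyl member, -52.7 kcal/mol; the dimethylcarbamoyl member, -50.4 kcal/mol; the methoxycarbonyl member, -47.9 kcal/mol. Does the reaction energy go along with the barrier here? Among the five members, in seven of the eight pairs that differ in both, the lower barrier in electronic energy above the separated molecules at ωB97M-V/def2-TZVP//B3LYP-D3(BJ)/def2-SVP in the gas phase goes with the lower reaction energy between the separate, relaxed molecules of the two sides, in the other one with the higher.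

For the next quantities, the bond orders are of Wiberg's kind, in the IAO basis and the charges are IAO charges, at B3LYP-D3(BJ)/def2-SVP. What charge does C6, the atom that bears the varied group, carry at the transition state? In the optimised structures, in rising order of the charge on C6 at the transition state: the dimethylcarbamoyl member, -0.18 e, and the methoxycarbonyl member, -0.18 e, about the same; the ethyl member, -0.13 e, and the methyl member, -0.13 e, and the phenyl member, -0.13 e, about the same. Does the charge on C6 go along with the barrier here? Among the five members, in every pair that differs in both, the lower barrier in electronic energy above the separated molecules at ωB97M-V/def2-TZVP//B3LYP-D3(BJ)/def2-SVP in the gas phase goes with the less negative charge on C6 at the transition state; in two further pairs the barrier differs though that charge does not.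

The other reacting atoms come next. Among them the calculation has N3 with a charge of -0.07 e at the transition state of the methoxycarbonyl member, C4 with a charge of -0.06 e and C7 with a charge of -0.06 e. Beside them stand N3 with a charge of -0.12 e at the transition state of the methyl member, C4 with a charge of -0.09 e and C7 with a charge of -0.07 e.

How far apart are C6 and C4 at that point? In rising order of the length of C6-C4 at the transition state: the dimethylcarbamoyl member, 2.23 Å; the ethyl member, 2.27 Å, and the methoxycarbonyl member, 2.27 Å, and the phenyl member, 2.27 Å, and the methyl member, 2.28 Å, about the same. And where on the path does the transition state stand? The transition state is early in all five members. How far have the two new bonds come, taking one member from each group as drawn? For the first group, C6-C4 has covered 30% of the way to its product bond order at the transition state of the dimethylcarbamoyl member, and N3-C7 has covered 24% of the way to its product bond order. Then C6-C4 has covered 29% of the way to its product bond order at the transition state of the phenyl member, and N3-C7 has covered 25% of the way to its product bond order. Then C6-C4 has covered 29% of the way to its product bond order at the transition state of the methyl member, and N3-C7 has covered 22% of the way to its product bond order.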